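The problem concerns the fragmentation `[H]/N=[CH:6]/[O:3][CH2:4]C>>C[CH:4]=[O:3].N=[CH2:6]`, in which one reactant gives two products. How high is the barrier, and which of C6-O3 and C6-H4 stands further along at the transition state? The answer is wanted in the following convention. The RGD1 data set reports no path followed from this saddle point at a DFT level; it assigned the saddle point to this reaction with a trained classifier. The saddle point and the energies are the set's: electronic energies at B3LYP-D3/TZVP in the gas phase, each side as the set optimised it, each molecule on its own. Ours, at B3LYP-D3(BJ)/def2-SVP on the set's geometries, are the bond orders (Wiberg, IAO basis) and the IAO charges.

The solution begins with the drawn structures. In the reactant, O3 joins C6 of the imine unit to C4, and C4 carries a methyl group and H4. In the products, the former H4 sits on C6 and O3 belongs to the carbonyl group on C4. So C6-H4 forms, while C4-H4 and C6-O3 break, and C4-O3 rises to a double bond. The reacting atoms C6, O3, C4 and H4 form a ring of four atoms at the transition state.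

How high should the barrier be? The forecaster reasoned that the nitrogen of the imine would help C6 to accept the hydrogen. It thought that the oxygen and the methyl group next to C4 would weaken the C4-H4 bond. The forecaster judged that a hydrogen shift from carbon to carbon would not be easy, and that the carbon-oxygen bond would be costly to break. For the geometry, the forecaster pictured the hydrogen roughly in the middle between the two carbon atoms, and it expected the forming bond to be a little longer than the breaking one.

The calculation gives a barrier of 80.5 kcal/mol above the reactant. On this energy, the blind forecast of 46.0 kcal/mol for the barrier came out 34.5 kcal/mol too low. The energy balance is a reaction energy that comes to 16.7 kcal/mol. For the back reaction the data set has a reverse barrier of 63.8 kcal/mol above the separate products.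

The position of the hydrogen comes next. The blind forecast of 1.42 Å for C6-H4 at the transition state came out 0.02 Å too long, which counts as a hit. As to the donor side, the forecast of 1.38 Å for C4-H4 came out 0.05 Å too long, which counts as a hit.

What remains is how far the bonds at C6 have changed. In terms of bond order, C6-O3 has made 68% of its change in bond order, and C6-H4 has made 40% of its change in bond order.

The answer: a barrier of 80.5 kcal/mol above the reactant at B3LYP-D3/TZVP; C6-O3 further along than C6-H4 at the transition state.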